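In `C[C:1]#[N+:9][S-:2].COC(=O)[C:7]#[N:4]>>COC(=O)[c:7]1[s:2][n:9][c:1](C)[n:4]1`, two bonds have to be made: C1-N4 and S2-C7. Nothing as drawn breaks outright: C1-N9 and N4-C7, triple bonds in the reactants, stay joined and go down in order.

As drawn, from left to right, this step is a 1,3-dipolar cycloaddition of a nitrile sulfide to a nitrile.

What is the nitrile sulfide? It is `C[C:1]#[N+:9][S-:2]`, a chain of four heavy atoms. C1 bears a methyl group and is triply bonded to N9. N9 carries the formal positive charge and is bonded to S2, which carries the formal negative charge. The reacting ends of this partner are C1 and S2, with N9 between them.

What is the nitrile? It is `COC(=O)[C:7]#[N:4]`, a neutral molecule whose cyano group has C7 triply bonded to N4. C7 bears an ester group: the carbonyl carbon of that group is bonded directly to C7, and a methoxy group stands on the same carbonyl carbon. N4 bears no substituent and is the terminal atom of this partner.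

Which end meets which? C1 joins N4, and S2 joins C7. The carbon end of the nitrile sulfide thus goes to the nitrogen of the cyano group, and its sulfur end goes to the carbon of the cyano group.

What comes out? The product `COC(=O)[c:7]1[n:4][c:1](C)[n:9][s:2]1` holds a five-membered ring of one sulfur, two nitrogens and two carbons. Read round the ring, the atoms run S2, N9, C1, N4, C7 and back to S2.

Where do the groups end up? The methyl group stays on C1, which stands between N9 and N4. The ester group stays on C7, which stands between N4 and S2. The bond between sulfur and nitrogen of the nitrile sulfide remains a single bond as drawn. The product is drawn without formal charges, and every atom of both partners is in it.

A bond's progress is the share made of its change in Wiberg bond order from end to end of the path; the energies, electronic, in the gas phase, at B3LYP-D3(BJ)/def2-SVP, count from the complex of the two partners. This step's barrier is 9.6 kcal/mol and its reaction energy -47.6 kcal/mol. The saddle point has C1-N4 at 2.07 Å (bond order 0.29) and S2-C7 at 2.60 Å (bond order 0.25).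

The 55 steps of its class, computed alike, have a median of 20% for how far the two forming bonds have come at the saddle point, and eight of ten lie between 17% and 22%; here it is 22% on the mean: this step lies at the upper edge of that span, within a point of its end. Of these steps the half with a reaction energy of -51.7 kcal/mol or under has its saddle points at a median of 18%, the other half at 21%: in this class the bonds have come less far at the saddle points of the more downhill steps; this step is of the less downhill half. Its class beside two others computed alike, in the order of their median reaction energies; each gives that median and the median of how far the bonds have come at the saddle points: this step's class, 55 steps: -51.7 kcal/mol, 20%; a transfer of two hydrogens from an amine borane to a carbonyl group, 151 steps: -16.4 kcal/mol, 38%; a ring opening of an aziridine to an azomethine ylide, 51 steps: -1.2 kcal/mol, 58%. In this step's class the bonds have come within 3 points of the class's median in eight of ten or more of the steps: so much to allow for on a next step of the class; less far the more downhill that next step is. At the more reliable ωB97M-V/def2-TZVP the median reaction energy for the ring opening of an aziridine to an azomethine ylide would be about +7 kcal/mol in place of -1.2 kcal/mol, so over half of the steps counted for it are uphill, not downhill.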